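`C1CC[S:1]C1.C1CC[CH:6]([F:8])C1`

In this step, the bond S1-C6 has to be made and the bond C6-F8 has to be broken: `C1CC[S:1]C1.C1CC[CH:6]([F:8])C1>>C1CC[S+:1]([CH:6]2CCCC2)C1.[F-:8]`. As drawn, from left to right, this step is a bimolecular alkylation of a sulfide by an alkyl halide to a sulfonium salt. Both reactants are five-membered rings. One ring, `C1CC[S:1]C1`, holds a sulfur atom and four carbon atoms; the other, `[F:8][CH:6]1CCCC1`, holds five carbon atoms and bears a fluorine atom. Neither ring opens in the step as drawn. The sulfur ring supplies S1, and the fluorine-bearing ring supplies C6 and F8. C6 is the atom common to both changing bonds.

On the left, S1 is bonded to two carbon atoms and carries no formal charge. On the right, in `C1CC[CH:6]([S+:1]2CCCC2)C1`, S1 is bonded to three carbon atoms and carries a positive formal charge. On the left, C6 is bonded to F8, to one hydrogen atom and to two ring carbon atoms. On the right, C6 is bonded to S1, to that hydrogen atom and to the same two ring carbon atoms, and F8 stands alone as the anion `[F-]`. A neutral pair on the left thus becomes a cation and an anion on the right. The drawing leaves two matters open: the place of the transition state on the path and the height of the barrier.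

Unless something else is named, an energy here is an electronic energy at B3LYP-D3(BJ)/ma-def2-SVP (with p functions on hydrogen) in a conductor-like polarizable continuum model of acetonitrile, and a barrier is counted from the complex of the two partners; the geometries were optimised in that medium too. By bond order is meant the Wiberg bond order in the IAO basis, by charge the IAO charge. The path runs in one stage. The atoms to look at along the path are S1, C6 and F8, joined by the two distances S1-C6 and C6-F8. 25% into the stretch of the path in which the bonds change, the electronic energy at B3LYP-D3(BJ)/ma-def2-SVP (with p functions on hydrogen) in a conductor-like polarizable continuum model of acetonitrile stands at 22.4 kcal/mol above the complex of the two partners; S1-C6 is 2.77 Å long (bond order 0.11), C6-F8 is 1.82 Å long (0.54).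

Where does the transition state lie? The transition state comes at 56% of the stretch of the path in which the bonds change. Judged by how far the bond changes have come, the transition state is late.

How high is the barrier? The calculation gives a barrier of 30.5 kcal/mol in electronic energy above the complex of the two partners at B3LYP-D3(BJ)/ma-def2-SVP (with p functions on hydrogen) in a conductor-like polarizable continuum model of acetonitrile. Beside it stands a barrier of 39.0 kcal/mol in electronic energy above the complex of the two partners at ωB97M-V/def2-TZVP//B3LYP-D3(BJ)/ma-def2-SVP (with p functions on hydrogen) in a conductor-like polarizable continuum model of acetonitrile.

Then attention returns to C6 and its two contacts, S1-C6 and C6-F8. 95% into the stretch of the path in which the bonds change, the electronic energy at B3LYP-D3(BJ)/ma-def2-SVP (with p functions on hydrogen) in a conductor-like polarizable continuum model of acetonitrile stands at 21.5 kcal/mol above the complex of the two partners; S1-C6 is 2.08 Å long (bond order 0.81), C6-F8 is 2.59 Å long (0.04). The point at 95% of that stretch is not the path's end: its energy stands 10.5 kcal/mol above the minimum at the product end of the path. The calculation finds a reaction energy of 11.0 kcal/mol in electronic energy between the minima at the two ends of the path at B3LYP-D3(BJ)/ma-def2-SVP (with p functions on hydrogen) in a conductor-like polarizable continuum model of acetonitrile.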